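Look at the two sides as drawn, and read off the groups at the reacting atoms: `[N-:3]=[N+:5]=[O:7].CNC(=O)[CH:1]=[CH2:6]>>CNC(=O)[C@@H:1]1[O:7][N:5]=[N:3][CH2:6]1`. The step drawn here, read from left to right, is a 1,3-dipolar cycloaddition of nitrous oxide to an alkene. What sits on the alkene? C1 carries one hydrogen and an amide group, whose nitrogen bears a methyl group, and C6 is a methylene end. And the other partner? Nitrous oxide is a chain of three atoms, N3, N5 and O7, with a formal negative charge on N3 at its end and a formal positive charge on N5 in its middle. On the right stands one molecule, a five-membered ring of C1, O7, N5, N3 and C6, with no formal charges. The one double bond of that ring joins N3 to N5. Which bonds are new? O7-C1 and N3-C6. Which are gone? C1-C6 drops to a single bond, and O7-N5 drops to a single bond. C1, with the amide group on it, is now a stereocentre, drawn with one configuration.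

Both levels are run on one set of geometries, from B3LYP-D3(BJ)/def2-SVP; the comparison is of electronic energies in the gas phase; each reaction energy is taken between the separate, relaxed molecules of the two sides. The reaction energy of this step is -12.1 kcal/mol at M06-2X/def2-TZVP, -14.0 kcal/mol at ωB97M-V/def2-TZVP; the shift is -1.9 kcal/mol. In this class, with 152 steps counted, the median shift is -2.5 kcal/mol, with eight of ten between -3.0 kcal/mol and -1.8 kcal/mol; this step, one of those counted, lies inside that span. For a further step in this class, its reaction energy at M06-2X/def2-TZVP less 2.5 kcal/mol stands for the one at ωB97M-V/def2-TZVP, give or take 0.7 kcal/mol, as far as that span reaches from the median; the margin is on the shift between the two levels alone, not on how accurate either level is. For this step the rule yields -12.1 kcal/mol less 2.5 kcal/mol, that is -14.6 kcal/mol, where ωB97M-V/def2-TZVP gives -14.0 kcal/mol, 0.6 kcal/mol away, inside the margin.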